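I start with the drawing: `C/[N:3]=[CH:8]/[N-:9][N+:5]#[C:6]c1ccco1>>C[n:3]1[cH:8][n:9][n:5][c:6]1-c1ccco1`. N3 carries a methyl group and is double-bonded to C8, which carries one hydrogen. C6 carries a furan ring and is triple-bonded to N5. N5 bears the formal positive charge, and its neighbour N9 bears the formal negative charge. N9 links N5 to C8, so the chain runs from N3 through C8, N9 and N5 to C6. The step drawn here, read from left to right, is a ring closure of an N-imidoyl nitrile imine to a 4H-1,2,4-triazole. The one new bond is C6-N3. C8-N3 drops to a single bond. N9-C8 rises to a double bond, and C6-N5 drops from a triple to a double bond. The product is drawn with a five-membered ring of three nitrogens and two carbons, and it carries no formal charges.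

How high is the saddle point on the way to that ring? And which number do I mean when I say "the barrier"? I fix my convention now: barriers are counted from the minimum at the reactant end of the path; unless something else is named they are given in electronic energy, in the gas phase, at ωB97M-V/def2-TZVP//B3LYP-D3(BJ)/def2-SVP. My starting number is a barrier of 3.8 kcal/mol in electronic energy above the minimum at the reactant end of the path at ωB97M-V/def2-TZVP//B3LYP-D3(BJ)/def2-SVP in the gas phase.

I take the kinds of energy in turn. Zero-point energy is the vibrational energy that a molecule keeps even in its lowest vibrational state. With that term included, I have a barrier of 3.3 kcal/mol in electronic energy with zero-point energy above the minimum at the reactant end of the path at ωB97M-V/def2-TZVP//B3LYP-D3(BJ)/def2-SVP in the gas phase. Going from electronic energy to electronic energy with zero-point energy at B3LYP-D3(BJ)/def2-SVP in the gas phase moves the barrier, counted from the minimum at the reactant end of the path, by 0.5 kcal/mol, which counts as about the same. Enthalpy comes next, as a barrier of 2.8 kcal/mol in enthalpy above the minimum at the reactant end of the path at ωB97M-V/def2-TZVP//B3LYP-D3(BJ)/def2-SVP in the gas phase. Then I write down a barrier of 4.3 kcal/mol in free energy (harmonic, 1 atm) above the minimum at the reactant end of the path at ωB97M-V/def2-TZVP//B3LYP-D3(BJ)/def2-SVP in the gas phase. Going from electronic energy to free energy (harmonic, 1 atm) at B3LYP-D3(BJ)/def2-SVP in the gas phase moves the barrier, counted from the minimum at the reactant end of the path, by 0.5 kcal/mol, which counts as about the same. Now the low modes get their own treatment, and I note a barrier of 4.0 kcal/mol in free energy (low modes after Grimme, 1 atm) above the minimum at the reactant end of the path at ωB97M-V/def2-TZVP//B3LYP-D3(BJ)/def2-SVP in the gas phase. Going from electronic energy to free energy (low modes after Grimme, 1 atm) at B3LYP-D3(BJ)/def2-SVP in the gas phase moves the barrier, counted from the minimum at the reactant end of the path, by 0.2 kcal/mol, which counts as about the same. The standard state is the last thing to change here. That gives a barrier of 4.3 kcal/mol in free energy (harmonic, 1 M) above the minimum at the reactant end of the path at ωB97M-V/def2-TZVP//B3LYP-D3(BJ)/def2-SVP in the gas phase, and beside it stands a barrier of 4.0 kcal/mol in free energy (low modes after Grimme, 1 M) above the minimum at the reactant end of the path at ωB97M-V/def2-TZVP//B3LYP-D3(BJ)/def2-SVP in the gas phase.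

Now I leave the kind of energy alone and ask what the method does. Keeping the structures of the saddle point and of the minima on both sides as B3LYP-D3(BJ)/def2-SVP gave them, the barrier in electronic energy above the minimum at the reactant end of the path in the gas phase is 5.4 kcal/mol at B3LYP-D3(BJ)/def2-SVP, 5.8 kcal/mol at M06-2X/6-311+G(d,p), 4.6 kcal/mol at ωB97X-D/6-311+G(d,p) and 3.8 kcal/mol at ωB97M-V/def2-TZVP. I check each shift in turn. In electronic energy in the gas phase, the change from B3LYP-D3(BJ)/def2-SVP to M06-2X/6-311+G(d,p)//B3LYP-D3(BJ)/def2-SVP moves the barrier, counted from the minimum at the reactant end of the path, by 0.4 kcal/mol, which counts as about the same. In electronic energy in the gas phase, the change from B3LYP-D3(BJ)/def2-SVP to ωB97X-D/6-311+G(d,p)//B3LYP-D3(BJ)/def2-SVP moves the barrier, counted from the minimum at the reactant end of the path, by 0.8 kcal/mol, which counts as about the same.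

What happens once a continuum surrounds the molecule? I go through the polar medium first. Going from the gas phase to a conductor-like polarizable continuum model of acetonitrile at B3LYP-D3(BJ)/def2-SVP, in electronic energy, moves the barrier, counted from the minimum at the reactant end of the path, by 0.8 kcal/mol, which counts as about the same, and going from the gas phase to the SMD (solvation model based on density) continuum model of acetonitrile at B3LYP-D3(BJ)/def2-SVP, in electronic energy, moves the barrier, counted from the minimum at the reactant end of the path, by 0.8 kcal/mol, which counts as about the same. Then I turn to the other medium. Going from the gas phase to a conductor-like polarizable continuum model of toluene at B3LYP-D3(BJ)/def2-SVP, in electronic energy, moves the barrier, counted from the minimum at the reactant end of the path, by 0.4 kcal/mol, which counts as about the same, and going from the gas phase to the SMD (solvation model based on density) continuum model of toluene at B3LYP-D3(BJ)/def2-SVP, in electronic energy, moves the barrier, counted from the minimum at the reactant end of the path, by 0.2 kcal/mol, which counts as about the same.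

Where does the step lead? The path shows a reaction energy of -55.4 kcal/mol in electronic energy between the minima at the two ends of the path at B3LYP-D3(BJ)/def2-SVP in the gas phase. The step has a reaction energy of -63.5 kcal/mol in electronic energy between the minima at the two ends of the path at ωB97M-V/def2-TZVP//B3LYP-D3(BJ)/def2-SVP in the gas phase.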